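In `CC(=O)O/[CH:4]=[CH:3]/[CH2:9][O:5][C:8]#[N:1]` an acetoxy group sits on the alkene carbon C4, and the methylene carbon C9 carries the oxygen O5 of a cyanate group whose carbon C8 ends in the nitrogen N1. The chain N1, C8, O5, C9, C3, C4 can fold back on itself, and the reacting atoms form a ring of six atoms at the transition state. To reach `CC(=O)O[C@@H:4]([CH:3]=[CH2:9])[N:1]=[C:8]=[O:5]`, N1-C4 forms and O5-C9 breaks. In the same step C9-C3 and C8-O5 rise to double bonds, C3-C4 drops to a single bond and N1-C8 drops from a triple to a double bond, while the cyanate becomes an isocyanate bound through nitrogen.

From the structures alone, the forecaster reasoned that the step would run without an intermediate. The forecaster argued that the isocyanate should be the more stable arrangement of the three atoms, and that this should supply the main part of the energy released. It reasoned that the breaking bond to oxygen would lend cationic character to the allyl fragment, and that the oxygen substituent on the carbon receiving nitrogen should stabilise it. The barrier was therefore expected to lie below that of an unsubstituted allyl cyanate. In the forecaster's view, placing acyloxy and isocyanate groups on one carbon might add something to the energy released, while the lost conjugation of the enol ester oxygen with the double bond should take a part of it back. The forecaster concluded that the rearrangement should go readily.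

How high is the saddle point? As a convention, energies are given in electronic energy at ωB97M-V/def2-TZVP//B3LYP-D3(BJ)/def2-SVP in the gas phase, unless something else is named, and a barrier is counted from the reactant at its lowest located minimum. In that setting the calculation gives a barrier of 15.0 kcal/mol in electronic energy above the reactant at its lowest located minimum at ωB97M-V/def2-TZVP//B3LYP-D3(BJ)/def2-SVP in the gas phase. The blind forecast of 17.0 kcal/mol for the barrier in electronic energy above the reactant at its lowest located minimum at ωB97M-V/def2-TZVP//B3LYP-D3(BJ)/def2-SVP in the gas phase was 2.0 kcal/mol too high, which counts as a hit. For the balance between the two sides, the computed result is a reaction energy in electronic energy between the separate, relaxed molecules of the two sides at ωB97M-V/def2-TZVP//B3LYP-D3(BJ)/def2-SVP in the gas phase that comes to -28.1 kcal/mol. On the reaction energy: the blind forecast of -24.0 kcal/mol for the reaction energy in electronic energy between the separate, relaxed molecules of the two sides at ωB97M-V/def2-TZVP//B3LYP-D3(BJ)/def2-SVP in the gas phase was 4.1 kcal/mol too high.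

The starting point of the count comes next. Followed back from the saddle point, the path yields a barrier of 15.0 kcal/mol in electronic energy above the minimum at the reactant end of the path at ωB97M-V/def2-TZVP//B3LYP-D3(BJ)/def2-SVP in the gas phase.

The level of theory is the second thing that can be varied on fixed geometries: with the saddle point and the minima on both sides kept as optimised at B3LYP-D3(BJ)/def2-SVP, the barrier in electronic energy above the reactant at its lowest located minimum in the gas phase comes to 11.2 kcal/mol at B3LYP-D3(BJ)/def2-SVP, 17.4 kcal/mol at M06-2X/6-311+G(d,p), 19.1 kcal/mol at M06-2X/6-31G(d), 17.3 kcal/mol at ωB97X-D/def2-SVP and 15.0 kcal/mol at ωB97M-V/def2-TZVP. Against the level of the geometry itself, going from B3LYP-D3(BJ)/def2-SVP to ωB97X-D/def2-SVP//B3LYP-D3(BJ)/def2-SVP, in electronic energy in the gas phase, raises the barrier, counted from the reactant at its lowest located minimum, by 6.1 kcal/mol. With another functional, going from B3LYP-D3(BJ)/def2-SVP to M06-2X/6-311+G(d,p)//B3LYP-D3(BJ)/def2-SVP, in electronic energy in the gas phase, raises the barrier, counted from the reactant at its lowest located minimum, by 6.2 kcal/mol. In its other basis set, going from B3LYP-D3(BJ)/def2-SVP to M06-2X/6-31G(d)//B3LYP-D3(BJ)/def2-SVP, in electronic energy in the gas phase, raises the barrier, counted from the reactant at its lowest located minimum, by 7.9 kcal/mol.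

The medium is the remaining variable. For toluene, going from the gas phase to a conductor-like polarizable continuum model of toluene at B3LYP-D3(BJ)/def2-SVP, in electronic energy, moves the barrier, counted from the reactant at its lowest located minimum, by 0.4 kcal/mol, which counts as about the same, and going from the gas phase to the SMD (solvation model based on density) continuum model of toluene at B3LYP-D3(BJ)/def2-SVP, in electronic energy, moves the barrier, counted from the reactant at its lowest located minimum, by 1.0 kcal/mol, which counts as about the same. For acetonitrile, going from the gas phase to a conductor-like polarizable continuum model of acetonitrile at B3LYP-D3(BJ)/def2-SVP, in electronic energy, moves the barrier, counted from the reactant at its lowest located minimum, by 0.9 kcal/mol, which counts as about the same. Finally, going from the gas phase to the SMD (solvation model based on density) continuum model of acetonitrile at B3LYP-D3(BJ)/def2-SVP, in electronic energy, lowers the barrier, counted from the reactant at its lowest located minimum, by 1.6 kcal/mol.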